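Which bonds change, and between which named atoms, in the step `CC(=O)N(C)[C:4]1=[CH:9][CH2:8][CH:2]=[CH:5][CH2:3]1>>CC(=O)N(C)[c:4]1[cH:9][cH:8][cH:2][cH:5][cH:3]1.[H][H]`?

The reactant `CC(=O)N(C)[C:4]1=[CH:9][CH2:8][CH:2]=[CH:5][CH2:3]1` is a six-membered carbon ring with one substituent, an amide nitrogen on C4, and that nitrogen also carries a methyl group and an acetyl group. C4 is one end of the drawn double bond to C9, and its other ring neighbour is C3, a methylene carbon. The substituent therefore stands directly on a double bond and next to one of the two carbons that lose hydrogen.

As drawn, from left to right, this step is a loss of dihydrogen from a cyclohexa-1,4-diene to an arene.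

From C4 the ring runs over C9, C8, C2, C5 and C3 back to C4. It holds two double bonds, C9-C4 and C5-C2, and two methylene carbons, C8 and C3. C8 lies between C9 and C2, and C3 lies between C5 and C4, so each methylene carbon is flanked by both double bonds. The two methylene carbons are three ring bonds apart along either path. Each carries two hydrogens, and one from each reacts: H8 on C8 and H3 on C3. C9, C2 and C5 each carry one hydrogen that takes no part.

Two bonds to hydrogen break, H8-C8 and C3-H3. One bond forms, H8-H3, and it gives the dihydrogen `[H][H]`. Every other change lies in the ring bonds. C8-C9, C8-C2, C4-C3 and C3-C5, single as drawn, gain double-bond character. C9-C4 and C5-C2, double as drawn, drop in bond order. What is new in the product `CC(=O)N(C)[c:4]1[cH:9][cH:8][cH:2][cH:5][cH:3]1` is its benzene ring, with one hydrogen left on each of C8 and C3 and the nitrogen still on C4.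

Counted from the reactant at its lowest located minimum; in this class one molecule passes through the saddle point; all at B3LYP-D3(BJ)/def2-SVP in the gas phase, the geometries and harmonic frequencies too.

Added here is the change in zero-point energy, the energy that a molecule's vibrations keep even at absolute zero.

In electronic energy 46.6 kcal/mol, with zero-point energy 42.3 kcal/mol: this reaction's correction comes to -4.3 kcal/mol.

In the 74 reactions counted for this class the median correction is -4.6 kcal/mol, four in five from -5.0 kcal/mol to -4.4 kcal/mol.

For a further reaction of the class: its electronic barrier less 4.6 kcal/mol, margin 0.4 kcal/mol: enough in at least four of five counted reactions.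

Here: 42.0 kcal/mol with the median correction, 42.3 kcal/mol by the calculation: 0.3 kcal/mol apart, inside the margin.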